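Student: How high is the barrier of this step, and how far does that number differ from one level of theory to another?

Tutor: Begin with the drawing: `Fc1ccccc1[C:1]#[N+:6][S-:4].C[CH:5]=[CH2:3]>>C[C@H:5]1[C:1](c2ccccc2F)=[N:6][S:4][CH2:3]1`. On the left, C1 carries a benzene ring with a fluorine atom on the ring carbon next to the point of attachment, and C1 is triply bonded to N6. N6 bears a formal positive charge, and S4, bonded to N6, a formal negative charge. In the alkene, C5 carries a methyl group and C3 is a methylene end. The product on the right is a five-membered ring holding sulfur and nitrogen. Two new bonds form, C1-C5 and S4-C3. C1-N6 is drawn triple on the left and double on the right, and C5-C3 drops to a single bond. The step drawn here, read from left to right, is a 1,3-dipolar cycloaddition of a nitrile sulfide to an alkene.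

The saddle point and the minima on both sides were optimised at B3LYP-D3(BJ)/def2-SVP, and every other level here is a single point on those geometries. So two questions are open. How high is the saddle point at the level of the geometry, and how much energy does the whole step release? And what does each other level give for these two quantities?

Now for the energies: what follows is electronic energy at B3LYP-D3(BJ)/def2-SVP in the gas phase wherever nothing else is named, with each barrier counted from the separated molecules. The step has a barrier in electronic energy above the separated molecules at B3LYP-D3(BJ)/def2-SVP in the gas phase that comes to 6.6 kcal/mol. Its two sides are separated by a reaction energy of -44.6 kcal/mol in electronic energy between the separate, relaxed molecules of the two sides at B3LYP-D3(BJ)/def2-SVP in the gas phase.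

Next, take away the dispersion term and leave the basis set alone. The step then has a barrier in electronic energy above the separated molecules at B3LYP/def2-SVP//B3LYP-D3(BJ)/def2-SVP in the gas phase that comes to 15.4 kcal/mol. Between its two sides the calculation finds a reaction energy of -35.7 kcal/mol in electronic energy between the separate, relaxed molecules of the two sides at B3LYP/def2-SVP//B3LYP-D3(BJ)/def2-SVP in the gas phase. At B3LYP-D3(BJ)/def2-SVP, in electronic energy, the D3(BJ) dispersion term lowers the barrier, counted from the separated molecules, by 8.7 kcal/mol.

Now restore the dispersion term and change the basis set alone. This step comes out with a barrier in electronic energy above the separated molecules at B3LYP-D3(BJ)/def2-TZVP//B3LYP-D3(BJ)/def2-SVP in the gas phase that comes to 8.7 kcal/mol. Its two sides are separated by a reaction energy of -40.6 kcal/mol in electronic energy between the separate, relaxed molecules of the two sides at B3LYP-D3(BJ)/def2-TZVP//B3LYP-D3(BJ)/def2-SVP in the gas phase. Going from B3LYP-D3(BJ)/def2-SVP to B3LYP-D3(BJ)/def2-TZVP//B3LYP-D3(BJ)/def2-SVP, in electronic energy in the gas phase, raises the barrier, counted from the separated molecules, by 2.1 kcal/mol.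

Two further levels change functional and basis set at once. Take M06-2X/6-31G(d) to begin with. The step has a barrier in electronic energy above the separated molecules at M06-2X/6-31G(d)//B3LYP-D3(BJ)/def2-SVP in the gas phase that comes to 10.0 kcal/mol, and its two sides are separated by a reaction energy of -51.4 kcal/mol in electronic energy between the separate, relaxed molecules of the two sides at M06-2X/6-31G(d)//B3LYP-D3(BJ)/def2-SVP in the gas phase. Going from B3LYP-D3(BJ)/def2-SVP to M06-2X/6-31G(d)//B3LYP-D3(BJ)/def2-SVP, in electronic energy in the gas phase, raises the barrier, counted from the separated molecules, by 3.4 kcal/mol.

The remaining level is ωB97X-D/6-311+G(d,p). Here the step has a barrier in electronic energy above the separated molecules at ωB97X-D/6-311+G(d,p)//B3LYP-D3(BJ)/def2-SVP in the gas phase that comes to 11.5 kcal/mol, and its two sides are separated by a reaction energy of -49.4 kcal/mol in electronic energy between the separate, relaxed molecules of the two sides at ωB97X-D/6-311+G(d,p)//B3LYP-D3(BJ)/def2-SVP in the gas phase. Going from B3LYP-D3(BJ)/def2-SVP to ωB97X-D/6-311+G(d,p)//B3LYP-D3(BJ)/def2-SVP, in electronic energy in the gas phase, raises the barrier, counted from the separated molecules, by 4.8 kcal/mol.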